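The bonds at stake in `COc1ccc(N=[C:7]=[N:9]C)cc1.[O:6]=[CH:5][OH:8]>>COc1ccc(/N=[C:7](/[NH:9]C)[O:6][CH:5]=[O:8])cc1` are N9-H8 and C7-O6, which form, and O8-H8, which breaks. As drawn, from left to right, this step is an addition of a carboxylic acid to a carbodiimide over a ring of six, giving the O-acylisourea.

On the left stand two molecules. The carbodiimide `C[N:9]=[C:7]=Nc1ccc(OC)cc1` has its central carbon, C7, doubly bonded to two nitrogens. One of them, N9, carries a methyl group; the other carries a phenyl ring with a methoxy group para to that nitrogen. The acid `[O:6]=[CH:5][OH:8]` is formic acid: C5 bears one hydrogen, the carbonyl oxygen O6 and the hydroxyl oxygen O8, and H8 is the hydroxyl hydrogen. On the right stands a single molecule, `C[NH:9]/[C:7](=N/c1ccc(OC)cc1)[O:6][CH:5]=[O:8]`. H8 passes from O8 to N9, which now bears the methyl group and the former H8 and is joined to C7. N9-C7 drops to a single bond. O6, the carbonyl oxygen of the acid, is now the link between C7 and C5, and O6-C5 drops to a single bond. C5-O8 rises to a double bond, and O8 is the carbonyl oxygen of the formyl group that sits on O6. In the product, C7 carries three heteroatoms: N9, O6 and the nitrogen with the phenyl ring, to which it has its one double bond.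

The geometries come from B3LYP-D3(BJ)/def2-SVP and stay the same at both levels; the comparison is of electronic energies in the gas phase; each reaction energy is taken between the separate, relaxed molecules of the two sides. At B3LYP/def2-SVP this step's reaction energy is -14.8 kcal/mol; at B3LYP-D3(BJ)/def2-SVP it is -19.6 kcal/mol, a shift of -4.8 kcal/mol. Within the class, over 71 counted steps, the median shift is -5.4 kcal/mol, with eight of ten between -6.2 kcal/mol and -4.8 kcal/mol; among those counted, this step lies at the upper end of that span. Given a further step of the class, the estimate of the reaction energy at B3LYP-D3(BJ)/def2-SVP is the value at B3LYP/def2-SVP less 5.4 kcal/mol, usually to within 0.8 kcal/mol (how far that span reaches from its median); the margin is on the shift between the two levels alone, not on how accurate either level is. Worked on this step, -14.8 kcal/mol less 5.4 kcal/mol makes -20.2 kcal/mol; the calculation at B3LYP-D3(BJ)/def2-SVP has -19.6 kcal/mol, a gap of 0.6 kcal/mol, inside the margin; taken over unchanged, the value at B3LYP/def2-SVP would lie 4.8 kcal/mol from the one at B3LYP-D3(BJ)/def2-SVP.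

How often such an estimate holds was counted on some computed cases of the class; for further cases it may hold less often.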